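Student: Starting from `[CH2:9]=[CH:6][C:1](=[CH2:3])CC` and `N#C/[CH:2]=[CH:4]/Cl`, which rings can form, and how high is the barrier along each route?

Tutor: Let us begin with the bonds. Two new carbon-carbon bonds have to form, and the atoms that join are C9 and C3 of `CC[C:1]([CH:6]=[CH2:9])=[CH2:3]` with C2 and C4 of `N#C/[CH:2]=[CH:4]/Cl`. Whichever way they pair, C9-C6 drops to a single bond, C1-C3 drops to a single bond, C4-C2 drops to a single bond, and C6-C1 rises to a double bond. Now look at what each atom carries: C1 bears the ethyl group, C2 the cyano group and C4 the chlorine.

Two pairings are open. In the meta pairing, C9-C4 forms and C3-C2 forms; the reaction written out for it is `CC[C:1]([CH:6]=[CH2:9])=[CH2:3].N#C/[CH:2]=[CH:4]/Cl>>CC[C:1]1=[CH:6][CH2:9][C@H:4](Cl)[C@@H:2](C#N)[CH2:3]1`. In the para pairing, C9-C2 forms and C3-C4 forms. Each pairing then goes by two names, endo and exo, and that gives four paths: endo meta, endo para, exo para and exo meta. Both meta paths end in `CC[C:1]1=[CH:6][CH2:9][C@H:4](Cl)[C@@H:2](C#N)[CH2:3]1`, the endo para path ends in `CC[C:1]1=[CH:6][CH2:9][C@H:2](C#N)[C@@H:4](Cl)[CH2:3]1`, and the exo para path ends in `CC[C:1]1=[CH:6][CH2:9][C@@H:2](C#N)[C@H:4](Cl)[CH2:3]1`. These para products are mirror images, and the hand drawn is arbitrary, since each path gives both enantiomers of its product. Each product holds a six-membered ring with a double bond between C1 and C6.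

Three things are open. How do the two new bonds stand at each transition state? How high is each barrier? Do the pairing or the names endo and exo separate the barriers?

Each transition state can be read by its distances and by the progress of its two new bonds, where bond orders are Wiberg bond orders in the IAO basis, at B3LYP-D3(BJ)/def2-SVP. Take the endo meta path. C3-C2 at the transition state of the endo meta path, 2.31 Å, is longer than C9-C4, 2.20 Å. As for progress, C9-C4 has made 38% of its change in bond order at the transition state of the endo meta path, and C3-C2 has made 32% of its change in bond order.

Now the endo para path, where C9 and C3 have exchanged their partners. C9-C2 at the transition state of the endo para path, 2.36 Å, is longer than C3-C4, 2.18 Å. As for progress, C9-C2 has made 29% of its change in bond order at the transition state of the endo para path, and C3-C4 has made 39% of its change in bond order.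

The exo para path keeps that pairing. C9-C2 at the transition state of the exo para path, 2.42 Å, is longer than C3-C4, 2.12 Å. As for progress, C9-C2 has made 28% of its change in bond order at the transition state of the exo para path, and C3-C4 has made 42% of its change in bond order.

The exo meta path brings us back to the pairing we began with. C3-C2 at the transition state of the exo meta path, 2.41 Å, is longer than C9-C4, 2.15 Å. As for progress, C9-C4 has made 40% of its change in bond order at the transition state of the exo meta path, and C3-C2 has made 29% of its change in bond order.

Now the energies. Energies are given in electronic energy at ωB97M-V/def2-TZVP//B3LYP-D3(BJ)/def2-SVP in the gas phase, unless something else is named, and a barrier is counted from the separated molecules. In the calculation, in rising order of the barrier in electronic energy above the separated molecules at ωB97M-V/def2-TZVP//B3LYP-D3(BJ)/def2-SVP in the gas phase: the exo para path, 19.0 kcal/mol, and the endo para path, 19.2 kcal/mol, and the endo meta path, 19.4 kcal/mol, and the exo meta path, 19.7 kcal/mol, about the same.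

What of the two para paths, set side by side? The barrier in electronic energy above the separated molecules at ωB97M-V/def2-TZVP//B3LYP-D3(BJ)/def2-SVP in the gas phase of the endo para path and that of the exo para path lie 0.2 kcal/mol apart, which counts as about the same. The exo para path and the endo para path lie too close to name a winner.

The exo para path can also be set beside each meta path. The barrier in electronic energy above the separated molecules at ωB97M-V/def2-TZVP//B3LYP-D3(BJ)/def2-SVP in the gas phase of the exo para path and that of the endo meta path lie 0.4 kcal/mol apart, which counts as about the same. The barrier in electronic energy above the separated molecules at ωB97M-V/def2-TZVP//B3LYP-D3(BJ)/def2-SVP in the gas phase of the exo para path and that of the exo meta path lie 0.7 kcal/mol apart, which counts as about the same. Over the whole series, the calculation has a range of 0.7 kcal/mol between the lowest and the highest value of the barrier in electronic energy above the separated molecules at ωB97M-V/def2-TZVP//B3LYP-D3(BJ)/def2-SVP in the gas phase in the series.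

Where do these four saddle points stand on the way to the products? The transition state is early in all four paths.

And the overall change from the two starting molecules to each product? Here, in rising order of the reaction energy in electronic energy between the separate, relaxed molecules of the two sides at ωB97M-V/def2-TZVP//B3LYP-D3(BJ)/def2-SVP in the gas phase: the endo para path, -50.6 kcal/mol, and the exo para path, -50.5 kcal/mol, and the endo meta path, -50.4 kcal/mol, and the exo meta path, -50.4 kcal/mol, about the same. The small gap between the endo para and exo para reaction energies can only come from the conformers computed.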